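Acetamido member: `COC(=O)[C@@]1(NC(C)=O)C[C@@H:3]2[N:9]=[N:2][C@H:1]1[CH:6]=[N:7]2>>COC(=O)[C@@]1(NC(C)=O)C[CH:3]=[N:7][CH:6]=[CH:1]1.[N:2]#[N:9]`

Ethyl member: `CC[C@]1(C(=O)OC)C[C@@H:3]2[N:9]=[N:2][C@H:1]1[CH:6]=[N:7]2>>CC[C@]1(C(=O)OC)C[CH:3]=[N:7][CH:6]=[CH:1]1.[N:2]#[N:9]`

The two reactions drawn here belong to one class: read from left to right, each is a retro-Diels-Alder loss of dinitrogen from the bridged adduct of an azine and an alkene or allene.

One thing differs between the two structures: the acetamido member carries an acetamido group where the ethyl member carries an ethyl group, and everything else is the same. The acetamido group is attached through its nitrogen, the ethyl group through its methylene carbon. Each starting molecule is a bridged bicyclic compound with C1 and C3 as bridgeheads. Three two-atom bridges link them: N2-N9, N7-C6, and a carbon bridge made of a quaternary ring carbon and a ring methylene. The quaternary carbon is bonded to C1, the ring methylene to C3. The quaternary carbon bears two substituents, a methyl ester in both members and the varied group. The changed group therefore sits next to a reacting atom: it stands on the ring neighbour of C1, and that neighbour neither makes nor breaks a bond as drawn. In both members, two bonds break, C1-N2 and N9-C3, and no bond forms. N2-N9 rises to a triple bond. C1-C6 rises to a double bond, C3-N7 rises to a double bond, and N7-C6 drops to a single bond. The products of each member are dinitrogen and a monocyclic six-membered ring containing N7, with the ester and the varied group still on the quaternary carbon.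

The barriers are given in electronic energy, in the gas phase; the zero of both barriers is the reactant at its lowest located minimum; two barriers that lie 1.0 kcal/mol or less apart count as too close to call; no structure is optimised anew for either level: the geometries are those of B3LYP-D3(BJ)/def2-SVP.

The acetamido member's barrier stands at 7.0 kcal/mol and the ethyl member's at 8.1 kcal/mol at B3LYP-D3(BJ)/def2-SVP; the acetamido member's is the lower by 1.1 kcal/mol.

The acetamido member comes to a barrier of 5.9 kcal/mol at B3LYP-D3(BJ)/def2-TZVP, the ethyl member to one of 6.7 kcal/mol, a gap of 0.8 kcal/mol: too close to call.

Going from B3LYP-D3(BJ)/def2-SVP to B3LYP-D3(BJ)/def2-TZVP, the barrier of the acetamido member moves by -1.1 kcal/mol, that of the ethyl member by -1.4 kcal/mol; the gap between the two, counted as the ethyl member's barrier less the acetamido member's, changes from +1.1 kcal/mol to +0.8 kcal/mol, by 0.3 kcal/mol.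

For the 416 pairs counted in this class, which 385 reactions make up, a barrier's move has a median size of 1.3 kcal/mol, a gap's move one of 0.1 kcal/mol, and eight of ten gaps move by no more than 0.3 kcal/mol; taken over the 71 pairs whose gap is called at B3LYP-D3(BJ)/def2-SVP: the same order at B3LYP-D3(BJ)/def2-TZVP in 55, the other order in none, too close to call in 16; this pair is one of those counted.

If a further pair of this class is in question, the estimate of the gap at B3LYP-D3(BJ)/def2-TZVP is the gap at B3LYP-D3(BJ)/def2-SVP, to within 0.3 kcal/mol in eight cases of ten; a single barrier is another matter: its median move, 1.3 kcal/mol, is at least twice the gap's, 0.1 kcal/mol; these numbers are on the change of level alone, not on how true either level is.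

Here the gap moves by 0.3 kcal/mol, which is within the allowance of 0.3 kcal/mol; and the order that is called at B3LYP-D3(BJ)/def2-SVP cannot be called at B3LYP-D3(BJ)/def2-TZVP.

How often such an estimate holds was counted on some computed cases of the class; for further cases it may hold less often.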